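`FC(F)(F)[C:1]#[N+:9][S-:3].CC(C)N(C)[C:4]#[N:5]`

Notes to self, starting from the drawing. C1 carries a trifluoromethyl group and a triple bond to N9, and N9 holds S3 at the end of the chain, with a formal positive charge on N9 and a formal negative charge on S3. C4 carries an amino nitrogen bearing a methyl and an isopropyl group, and a triple bond to N5. The whole step as drawn: `FC(F)(F)[C:1]#[N+:9][S-:3].CC(C)N(C)[C:4]#[N:5]>>CC(C)N(C)[c:4]1[s:3][n:9][c:1](C(F)(F)F)[n:5]1`.

Partner A is `FC(F)(F)[C:1]#[N+:9][S-:3]`, which bears C1, S3 and N9, and partner B is `CC(C)N(C)[C:4]#[N:5]`, which bears C4 and N5.

The step drawn here, read from left to right, is a 1,3-dipolar cycloaddition of a nitrile sulfide to a nitrile.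

Two bonds form, C1-N5 and S3-C4. The product holds a five-membered ring. That leaves several things open. Do the two new bonds appear in one stage, or does one of them come first? How much of the old triple bonds is gone at the saddle point? Which way does charge move between the partners? And what does it cost to bring them into shape?

Start with the geometry. The optimised transition state has a single imaginary frequency of 332i cm-1 and 1.90 Å for C1-N5 and 3.27 Å for S3-C4 at the transition state. For scale, the product has C1-N5 measuring 1.36 Å at the product end of the path and S3-C4 measuring 1.78 Å.

How far has each bond come? By bond order is meant the Wiberg bond order in the IAO basis, by charge the IAO charge, at B3LYP-D3(BJ)/def2-SVP. C1-N5 has covered 29% of the way to its product bond order at the transition state, and S3-C4 has covered 8% of the way to its product bond order. Along the path C1-N5 changes before S3-C4. Along the path the bonds change in one stage, and the saddle point is early.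

What remains of the old triple bonds at that point? The calculation has a bond order of 2.16 for C1-N9 at the transition state and a bond order of 2.47 for N5-C4.

On to the direction of charge flow: partner B has given up 0.22 e of charge at the transition state, and partner A has taken up 0.22 e of charge at the transition state.

Now energies. Unless something else is named, an energy here is an electronic energy at ωB97M-V/def2-TZVP on geometries from B3LYP-D3(BJ)/def2-SVP in the gas phase, and a barrier is counted from the complex of the two partners. On the orbital side, the gap from the HOMO of partner B to the LUMO of partner A at B3LYP-D3(BJ)/def2-SVP, 4.9 eV, is smaller than the gap from the HOMO of partner A to the LUMO of partner B at B3LYP-D3(BJ)/def2-SVP, 7.9 eV.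

What does bending each partner cost? Here the electronic distortion energy of partner A at B3LYP-D3(BJ)/def2-SVP in the gas phase, 12.0 kcal/mol, is larger than that of partner B, 1.5 kcal/mol. Opposite that cost stands an electronic interaction energy of -16.0 kcal/mol between the two distorted partners at the transition state at B3LYP-D3(BJ)/def2-SVP in the gas phase.

How high is the step? The calculation arrives at a barrier in electronic energy above the complex of the two partners at ωB97M-V/def2-TZVP//B3LYP-D3(BJ)/def2-SVP in the gas phase that comes to 9.2 kcal/mol.

And where does it end? The path finishes with a reaction energy of -66.3 kcal/mol in electronic energy between the minima at the two ends of the path at ωB97M-V/def2-TZVP//B3LYP-D3(BJ)/def2-SVP in the gas phase.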